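Read off the drawing `CO[B:9](OC)[CH2:3][C:5](c1cccc(Cl)c1)=[O:1]>>CO[B:9](OC)[O:1][C:5](c1cccc(Cl)c1)=[CH2:3]`, the bond to make is B9-O1 and the bond to break is B9-C3. As drawn, from left to right, this step is a 1,3-shift of boron from carbon to oxygen in an alpha-boryl ketone. On the left stands a ketone. Its carbonyl carbon, C5, is double-bonded to O1 and has two carbon neighbours: the methylene carbon C3 and a phenyl ring. That ring carries one chlorine, meta to the ring carbon joined to C5. C3 carries two hydrogens and links C5 to boron. B9 has three neighbours: C3 and the oxygens of two methoxy groups. O1 is bonded to C5 alone, with no bond to boron in the reactant. Both sides of the arrow hold the same atoms, and nothing comes in from outside: one molecule goes in and one comes out. Boron has to leave carbon and attach to the carbonyl oxygen of its own molecule. B9-C3 breaks and B9-O1 forms. In the same step, C5-O1 drops to a single bond and C3-C5 rises to a double bond. The chlorine, the phenyl ring and both methoxy groups appear unchanged on both sides. What is new in the product is an alkene end: C3 is now a terminal methylene carbon, C5 bears the ring and O1, O1 links C5 to boron, and B9 bears three oxygens and no carbon. Both barriers are electronic energies in the gas phase, counted from the reactant at its lowest located minimum, on geometries from B3LYP-D3(BJ)/def2-SVP. This step's barrier is 26.1 kcal/mol at M06-2X/def2-TZVP and 26.9 kcal/mol at ωB97M-V/def2-TZVP: it moves by +0.8 kcal/mol. Among the 41 steps of its class computed alike the median move is +0.5 kcal/mol; between +0.1 kcal/mol and +1.0 kcal/mol lie eight of ten: this step lies inside that span. Between M06-2X/def2-TZVP and ωB97M-V/def2-TZVP the class's median move is small, +0.5 kcal/mol: on a next step of this class computed alike it is the allowance that counts: 0.5 kcal/mol around the barrier at M06-2X/def2-TZVP with the median added, as in eight of ten or more of these steps. For this step too the sum came within the allowance: 26.6 kcal/mol, 0.3 kcal/mol from its barrier at ωB97M-V/def2-TZVP; without the median added the miss is 0.8 kcal/mol; this step is one of the 41 steps counted.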